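Bonds to settle, read off `C[Si](C)(C)c1cc[c:2](-[c:8]2[n:9][o:5][c:1](=O)[o:7]2)cn1>>C[Si](C)(C)c1cc[c:2]([N:9]=[C:8]=[O:7])cn1.O=[C:1]=[O:5]`: C2-N9 forms, while C2-C8, N9-O5 and C1-O7 break. As drawn, from left to right, this step is a loss of carbon dioxide from a dioxazolone to an isocyanate (the Lossen type).

The reactant `C[Si](C)(C)c1cc[c:2](-[c:8]2[n:9][o:5][c:1](=O)[o:7]2)cn1` is a single molecule, a pyridine with two substituents. The trimethylsilyl group stands on the ring carbon next to the ring nitrogen. The dioxazolone stands on C2, straight across the pyridine from the silyl-bearing carbon, with one unsubstituted ring carbon between C2 and the ring nitrogen.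

The dioxazolone is a five-membered ring. Going round it: C8, N9, O5, C1, O7, and back to C8. C8 is attached to the pyridine through C2-C8 and carries no other substituent. C1 is the carbonyl carbon: it bears an unlabelled exocyclic oxygen, and its two ring neighbours are O5 and O7. N9 has C8 and O5 as its neighbours, and O7 links C1 to C8.

Now the changes. N9-O5 and C1-O7 are both ring bonds, and losing the two splits the ring into two fragments: one holds C8, N9 and O7, the other holds C1, O5 and the exocyclic oxygen. C2-C8 breaks outside the ring, and C2-N9 forms, so C2 bears N9 where it bore C8. C8-O7 rises to a double bond, and so does O5-C1. The first product, `C[Si](C)(C)c1cc[c:2]([N:9]=[C:8]=[O:7])cn1`, is the isocyanate, with C8 between N9 and O7; the pyridine ring and its trimethylsilyl group stay as drawn. The second fragment leaves as `O=[C:1]=[O:5]`, with C1 between O5 and the former carbonyl oxygen.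

Gas phase, electronic energies, barriers from the reactant at its lowest located minimum; the geometries come from B3LYP-D3(BJ)/def2-SVP. -4.7 kcal/mol: by so much this step's barrier moves from M06-2X/def2-TZVP, 49.6 kcal/mol, to ωB97M-V/def2-TZVP, 44.9 kcal/mol. That move has a median of -4.2 kcal/mol in its class (132 steps computed alike) and runs from -4.8 kcal/mol to -3.6 kcal/mol in eight of ten: this step lies inside that span. For a next step of this class computed alike: add the class's median to the barrier at M06-2X/def2-TZVP and allow for 0.6 kcal/mol: so near the sum came to the barrier at ωB97M-V/def2-TZVP in eight of ten or more of these steps. This step's own sum, 45.4 kcal/mol, misses its barrier at ωB97M-V/def2-TZVP by 0.5 kcal/mol: within the allowance.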